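`CCC/[C:2](=[CH:1]\COC[CH:6]=[CH2:5])[CH:9]=[CH2:7]`

Which groups sit on the reacting atoms? C2 carries a propyl group and stands between C1 and C9. C1 carries a methylene that leads through an ether oxygen and a second methylene to C6, while C5 and C7 are terminal methylene ends. The step as drawn is `CCC/[C:2](=[CH:1]\COC[CH:6]=[CH2:5])[CH:9]=[CH2:7]>>CCC[C:2]1=[CH:9][CH2:7][CH2:5][C@@H:6]2COC[C@H:1]21`. As drawn, from left to right, this step is an intramolecular Diels-Alder reaction.

Which bonds change? C1-C6 forms and C7-C5 forms. C2-C9 rises to a double bond, while C1-C2, C9-C7 and C6-C5 each drop to a single bond. The product holds a six-membered carbon ring fused to a five-membered ring with the ether oxygen. The saddle point on this path has a trans ring fusion.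

What should the structures lead one to expect? The forecaster reasoned that alkyl substituents and a plain terminal alkene activated neither partner. It expected the tether to help by removing the need to bring two molecules together. It also expected the three-atom tether to force the approach off the ideal parallel geometry, and it thought the trans arrangement more demanding than the alternative. The forecaster reasoned that two pi bonds would become two sigma bonds and that the step should run downhill. It expected the trans fusion and the loss of diene conjugation to take some of that back.

How high is the climb? Energies are given in electronic energy at ωB97M-V/def2-TZVP//B3LYP-D3(BJ)/def2-SVP in the gas phase and a barrier is counted from the reactant at its lowest located minimum, unless something else is named. The calculation finds a barrier of 26.3 kcal/mol in electronic energy above the reactant at its lowest located minimum at ωB97M-V/def2-TZVP//B3LYP-D3(BJ)/def2-SVP in the gas phase. The blind forecast of 27.0 kcal/mol for the barrier in electronic energy above the reactant at its lowest located minimum at ωB97M-V/def2-TZVP//B3LYP-D3(BJ)/def2-SVP in the gas phase came out 0.7 kcal/mol too high, which counts as a hit.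

From where else can the count start? The minimum at the reactant end of the path is a starting point of its own. Counted from there, the step has a barrier of 22.7 kcal/mol in electronic energy above the minimum at the reactant end of the path at ωB97M-V/def2-TZVP//B3LYP-D3(BJ)/def2-SVP in the gas phase.

What does the level of theory do to the number? One set of structures, the saddle point and the minima on both sides as optimised at B3LYP-D3(BJ)/def2-SVP, gives a barrier in electronic energy above the reactant at its lowest located minimum in the gas phase of 22.2 kcal/mol at B3LYP-D3(BJ)/def2-SVP, 25.4 kcal/mol at M06-2X/6-311+G(d,p), 20.3 kcal/mol at PBE0-D3(BJ)/def2-TZVP, 25.6 kcal/mol at ωB97X-D/def2-SVP and 26.3 kcal/mol at ωB97M-V/def2-TZVP. Each level can also be set against the one that made the geometries. With B3LYP-D3(BJ)/def2-SVP as the reference, M06-2X/6-311+G(d,p)//B3LYP-D3(BJ)/def2-SVP gives a barrier, counted from the reactant at its lowest located minimum, that is 3.2 kcal/mol higher, in electronic energy in the gas phase. Next, with B3LYP-D3(BJ)/def2-SVP as the reference, ωB97X-D/def2-SVP//B3LYP-D3(BJ)/def2-SVP gives a barrier, counted from the reactant at its lowest located minimum, that is 3.4 kcal/mol higher, in electronic energy in the gas phase. Then, with B3LYP-D3(BJ)/def2-SVP as the reference, PBE0-D3(BJ)/def2-TZVP//B3LYP-D3(BJ)/def2-SVP gives a barrier, counted from the reactant at its lowest located minimum, that is 1.9 kcal/mol lower, in electronic energy in the gas phase.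

Where does the step lead? The calculation puts it at a -38.8 kcal/mol reaction energy in electronic energy between the reactant and the product, each at its lowest located minimum at ωB97M-V/def2-TZVP//B3LYP-D3(BJ)/def2-SVP in the gas phase. For this quantity, the blind forecast of -34.0 kcal/mol for the reaction energy in electronic energy between the reactant and the product, each at its lowest located minimum at ωB97M-V/def2-TZVP//B3LYP-D3(BJ)/def2-SVP in the gas phase came out 4.8 kcal/mol too high. The path has a -42.2 kcal/mol reaction energy in electronic energy between the minima at the two ends of the path at ωB97M-V/def2-TZVP//B3LYP-D3(BJ)/def2-SVP in the gas phase. The same path has a -39.0 kcal/mol reaction energy in electronic energy between the minima at the two ends of the path at B3LYP-D3(BJ)/def2-SVP in the gas phase.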